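`C[c:6]1o[cH:1][c:7](O)[c:9]1N`

Bonds to make and break around C6, C1, C7 and C9: `C[c:6]1o[cH:1][c:7](O)[c:9]1N>>C[C@@:6]12O[C@@H:1]1[C:7](O)=[C:9]2N`. This step is classed by the bonds that change in it: a carbon-carbon bond forms, an aromatic carbon-carbon bond becomes a double bond, two aromatic carbon-carbon bonds become single bonds and two aromatic carbon-oxygen bonds become single bonds; the other members are steps that start from one molecule, taken from a public data set and computed anew, that share this pattern. In the steps of one class the same bonds change and the same ones share an atom; the members have at most 10 non-hydrogen atoms.

Reactant first: a furan with a substituent on every ring carbon but one. Going round from the ring oxygen: C1 carries a hydrogen, C7 a hydroxy group, C9 an amino group, and C6 a methyl group, and C6 closes back onto the oxygen. C1 and C6 both flank that oxygen, and the other way round they are linked through C7 and C9. In a drawing with localised double bonds, C7-C1 and C6-C9 are the double bonds, and C7-C9 is the single bond joining them.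

The one new sigma link is C6-C1, which forms between the two carbons flanking the oxygen. C7-C1 drops to a single bond, C6-C9 drops to a single bond, and C7-C9 rises to a double bond. No bond between these four carbons breaks outright.

The product is a bicycle: a three-membered ring of the oxygen, C6 and C1, fused along the new bond to a four-membered carbon ring. C6 now bears the methyl group, the oxygen, C1 and C9; C1 bears its hydrogen, the oxygen, C6 and C7. Both are drawn as stereocentres. The hydroxy and amino groups stand on the two ends of the new double bond.

On geometries from B3LYP-D3(BJ)/def2-SVP throughout: electronic energies in the gas phase, with barriers from the minimum at the reactant end of the path. From B3LYP-D3(BJ)/def2-SVP to ωB97M-V/def2-TZVP this step's barrier goes from 93.4 kcal/mol to 90.1 kcal/mol: by -3.3 kcal/mol. That move has a median of -2.3 kcal/mol in its class (61 steps computed alike) and runs from -3.2 kcal/mol to -1.2 kcal/mol in eight of ten: this step lies under the lower end of that span. Take the barrier at B3LYP-D3(BJ)/def2-SVP of a next step computed alike and add the median of its class; the barrier at ωB97M-V/def2-TZVP should lie within 1.1 kcal/mol of that: in the class itself that held for eight of ten or more of the steps. If nothing is added, this step's barrier at B3LYP-D3(BJ)/def2-SVP is 3.3 kcal/mol off the one at ωB97M-V/def2-TZVP; once the median is added the distance is 1.0 kcal/mol (the sum: 91.1 kcal/mol): within the allowance; the allowance is the longer of the span's two sides from the median, so a step beyond the end nearer the median can still lie within the allowance. This step belongs to the 61 steps counted.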